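The step as drawn, `C=[C:6]([O:4][C:3](C)=O)[C:1](N)=O>>C[C:3](=O)[C:1](N)=O.C=[C:6]=[O:4]`, starts from one molecule in which the alkene carbon C6 carries a methylene end, the oxygen O4 and the amide carbon C1. In this step, as in every member of its class, a carbon-carbon bond forms, a carbon-carbon bond breaks, a carbon-oxygen bond breaks and a carbon-oxygen single bond becomes a double bond; the members are steps that start from one molecule, all from two public data sets and recomputed here. The class takes in which changing bonds share an atom and leaves out all else in a structure; in size the members go up to 10 non-hydrogen atoms. C1 is the carbonyl carbon of a primary amide and is bonded directly to C6. O4 is an ester oxygen with a single bond to each of its two carbon neighbours, C6 and C3. C3 is the carbonyl carbon of an acetyl group, bearing a methyl group and a carbonyl oxygen. The reacting atoms thus lie along the chain C1, C6, O4, C3, with a carbonyl carbon at each end. C1-C6 breaks, which parts the amide carbon from the alkene carbon. C3-O4 breaks, which parts the acetyl group from the ester oxygen. C3-C1 is the new bond, and C6-O4 rises to a double bond. At the saddle point the reacting atoms C1, C3, O4 and C6 form a ring of four atoms. The step gives two molecules. In `C[C:3](=O)[C:1](N)=O` the new bond joins two carbonyl carbons, and C3 now bears the methyl group, its carbonyl oxygen and C1. In the ketene `C=[C:6]=[O:4]`, C6 bears the methylene end and O4, each by a double bond. Measured from the minimum at the reactant end of the path, the two barriers share one level, B3LYP-D3(BJ)/def2-SVP, which also gave geometries and harmonic frequencies; the gas counts as ideal, 1 atm, 298.15 K; in this class one molecule passes through the saddle point. A Gibbs free energy of activation adds to the electronic barrier the changes in zero-point energy, thermal enthalpy and, times minus the temperature, entropy. This step's barrier goes from 83.0 kcal/mol in electronic energy to 79.7 kcal/mol in free energy: by -3.3 kcal/mol. The class is counted over 101 steps: their median correction is -2.6 kcal/mol, and four in five of them fall between -4.7 kcal/mol and -1.3 kcal/mol; the step told here lies inside that range. Taking 2.6 kcal/mol off the electronic barrier of each of these steps gave the one in free energy to within 2.1 kcal/mol in at least four cases in five: the margin to keep. Applied here the rule yields 80.4 kcal/mol, the calculation 79.7 kcal/mol; that leaves 0.7 kcal/mol, which is inside the margin.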